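`[CH:1]#[N+:9][NH-:7].c1ccc([C:5]#[CH:3])nc1`

Two bonds have to be made: C1-C3 forms and N7-C5 forms. No bond of either molecule is broken outright. The reaction is `[CH:1]#[N+:9][NH-:7].c1ccc([C:5]#[CH:3])nc1>>c1ccc(-[c:5]2[nH:7][n:9][cH:1][cH:3]2)nc1`. In `[CH:1]#[N+:9][NH-:7]` the chain runs C1, N9, N7, with a formal positive charge on N9 and a formal negative charge on N7. In `c1ccc([C:5]#[CH:3])nc1` the triple bond C3-C5 carries a hydrogen at C3 and the pyridine ring at C5. The chain ends C1 and N7 meet the two alkyne carbons, so a new ring closes in `c1ccc(-[c:5]2[nH:7][n:9][cH:1][cH:3]2)nc1`, where N7 keeps its hydrogen and stands next to the carbon that bears the pyridine ring. The triple bonds drawn for C1-N9 and C3-C5 in the starting molecules are drawn as ring bonds in the product. At the saddle point the reacting atoms C1, N9, N7, C5 and C3 form a ring of five atoms. The saddle point and the minima on both sides were optimised at B3LYP-D3(BJ)/def2-SVP in the gas phase; every other level enters as a single point on those structures.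

How high is the barrier at the geometry's own level, and what does each of the other levels give for it? The convention comes before any energy: what follows is electronic energy at B3LYP-D3(BJ)/def2-SVP in the gas phase wherever nothing else is named, with each barrier counted from the separated molecules. For the approach of the two molecules the calculation finds a 3.4 kcal/mol barrier in electronic energy above the separated molecules at B3LYP-D3(BJ)/def2-SVP in the gas phase. The ring closure ends at a -117.0 kcal/mol reaction energy in electronic energy between the separate, relaxed molecules of the two sides at B3LYP-D3(BJ)/def2-SVP in the gas phase.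

What is the result with the same basis set and the dispersion term left out? The single points then yield an 8.7 kcal/mol barrier in electronic energy above the separated molecules at B3LYP/def2-SVP//B3LYP-D3(BJ)/def2-SVP in the gas phase. The accompanying value for the whole step is a -111.9 kcal/mol reaction energy in electronic energy between the separate, relaxed molecules of the two sides at B3LYP/def2-SVP//B3LYP-D3(BJ)/def2-SVP in the gas phase. As for the part of the dispersion term, at B3LYP-D3(BJ)/def2-SVP, in electronic energy, the D3(BJ) dispersion term lowers the barrier, counted from the separated molecules, by 5.3 kcal/mol.

What does the other basis set give with the dispersion term kept in place? Here the computed values are a 2.6 kcal/mol barrier in electronic energy above the separated molecules at B3LYP-D3(BJ)/6-31G(d)//B3LYP-D3(BJ)/def2-SVP in the gas phase and a -117.3 kcal/mol reaction energy in electronic energy between the separate, relaxed molecules of the two sides at B3LYP-D3(BJ)/6-31G(d)//B3LYP-D3(BJ)/def2-SVP in the gas phase. For the barrier, set against B3LYP-D3(BJ)/def2-SVP, B3LYP-D3(BJ)/6-31G(d)//B3LYP-D3(BJ)/def2-SVP moves the barrier, counted from the separated molecules, by 0.8 kcal/mol, which counts as about the same, both in electronic energy in the gas phase.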